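`C[c:7]1[cH:4]o[c:9](N)[c:6]1O`

Groups at the reacting atoms as drawn: an amino group on C9, a hydroxyl group on its neighbour C6, a methyl group on C7 and a lone hydrogen on C4, all on one furan ring: `C[c:7]1[cH:4]o[c:9](N)[c:6]1O>>C[C:7]1=[C:6](O)[C@@:9]2(N)O[C@H:4]21`. A class here gathers steps in which the same bonds change; in this step a carbon-carbon bond forms, an aromatic carbon-carbon bond becomes a double bond, two aromatic carbon-carbon bonds become single bonds and two aromatic carbon-oxygen bonds become single bonds; its fellow members are steps that start from one molecule, from a public data set, recomputed here. The class takes in which changing bonds share an atom and leaves out all else in a structure; in size the members go up to 10 non-hydrogen atoms.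

Note to self on the reactant: it is a neutral furan, a five-membered ring of four carbons and one oxygen. The ring oxygen joins C4 and C9, and C6 and C7 make up the other edge of the ring. The drawing has two ring double bonds, C9-C6 and C7-C4, with the single bond C6-C7 between them. One molecule reacts and one comes out, an isomer of the reactant. C9-C4 forms across the ring oxygen. C9-C6 drops to a single bond, and C7-C4 drops to a single bond as well. C6-C7 rises to a double bond. New in the product are two small rings sharing one edge: a three-membered ring holding the oxygen and a four-membered ring of carbons alone. C9 now bears the amino group, the oxygen, C6 and C4, and C4 bears its hydrogen, the oxygen, C7 and C9. Both are stereocentres as drawn. The new double bond C6-C7 carries the hydroxyl group and the methyl group.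

On geometries from B3LYP-D3(BJ)/def2-SVP throughout: electronic energies in the gas phase, with barriers from the minimum at the reactant end of the path. 84.1 kcal/mol at B3LYP-D3(BJ)/def2-SVP, 82.6 kcal/mol at ωB97M-V/def2-TZVP: this step's barrier moves by -1.5 kcal/mol between the two. The class's own record, 61 steps computed alike: a median move of -2.3 kcal/mol, eight of ten from -3.2 kcal/mol to -1.2 kcal/mol: this step lies inside that span. The barrier at ωB97M-V/def2-TZVP of a next step computed alike is estimated by its barrier at B3LYP-D3(BJ)/def2-SVP with the class's median added, give or take 1.1 kcal/mol: eight of ten or more of the counted steps lay inside. With nothing added this step's barriers at B3LYP-D3(BJ)/def2-SVP and at ωB97M-V/def2-TZVP lie 1.5 kcal/mol apart; once the median is added the distance is 0.8 kcal/mol (the sum: 81.8 kcal/mol): within the allowance. This step belongs to the 61 steps counted.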